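Start with what hangs on the reacting atoms in `CC[C@H:4](C=O)[CH2:2][O:5][C:1](SC)=[S:7]>>CC[C:4](C=O)=[CH2:2].CS[C:1](=[O:5])[SH:7]`. C4 carries the ethyl group, the aldehyde and H4. Its neighbour C2 is a methylene bonded to O5, and O5 leads on to C1, which bears the methylthio group and the thione sulfur S7. The step drawn here, read from left to right, is a Chugaev elimination. The H4-S7 bond forms, and the H4-C4 and C2-O5 bonds break. The C4-C2 bond rises to a double bond, the O5-C1 bond rises to a double bond, and the C1-S7 bond drops to a single bond. In the transition state the reacting atoms form a ring of six atoms. The two products are `[CH2:2]=[C:4](C=O)CC`, which keeps the aldehyde and the ethyl group, and `CS[C:1](=[O:5])[SH:7]`, which holds the former H4 on S7.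

The forecaster pictured a single coupled hydrogen transfer. The forecaster reasoned that C4 would gather some negative character as H4 moved toward sulfur. It argued that the aldehyde next door should accept that charge, and that the barrier should sit below that of a plain alkyl case. The forecaster expected the new double bond to gain conjugation with the aldehyde in the transition state itself. The forecaster judged that the bonds broken and formed should roughly balance against the exchange of a thione for a carbonyl. It expected a conjugated product and a reaction energy on the uphill side.

The setting, unless another is named: electronic energy, ωB97M-V/def2-TZVP//B3LYP-D3(BJ)/def2-SVP, the gas phase, with a barrier measured from the reactant at its lowest located minimum. How high is the climb, then? The calculation gives a barrier of 40.5 kcal/mol at ωB97M-V/def2-TZVP//B3LYP-D3(BJ)/def2-SVP in the gas phase, in electronic energy, above the reactant at its lowest located minimum. The blind forecast of 33.0 kcal/mol for the barrier in electronic energy above the reactant at its lowest located minimum at ωB97M-V/def2-TZVP//B3LYP-D3(BJ)/def2-SVP in the gas phase was 7.5 kcal/mol too low.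

The count can also start from the end of the path itself. That start gives a barrier of 40.5 kcal/mol at ωB97M-V/def2-TZVP//B3LYP-D3(BJ)/def2-SVP in the gas phase, in electronic energy, above the minimum at the reactant end of the path.

The same geometries can be rescored at other levels. The barrier in electronic energy above the reactant at its lowest located minimum in the gas phase, always with the saddle point and the minima on both sides as optimised at B3LYP-D3(BJ)/def2-SVP, comes to 34.3 kcal/mol at B3LYP-D3(BJ)/def2-SVP, 35.9 kcal/mol at B3LYP-D3(BJ)/6-31G(d), 38.2 kcal/mol at ωB97X-D/6-311+G(d,p) and 40.5 kcal/mol at ωB97M-V/def2-TZVP. Two of these values can also be read against the starting level. From B3LYP-D3(BJ)/def2-SVP to B3LYP-D3(BJ)/6-31G(d)//B3LYP-D3(BJ)/def2-SVP the barrier, counted from the reactant at its lowest located minimum, rises by 1.6 kcal/mol; both barriers are in electronic energy in the gas phase. Likewise, from B3LYP-D3(BJ)/def2-SVP to ωB97X-D/6-311+G(d,p)//B3LYP-D3(BJ)/def2-SVP the barrier, counted from the reactant at its lowest located minimum, rises by 3.9 kcal/mol; both barriers are in electronic energy in the gas phase.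

Solvent comes last. The barrier, counted from the reactant at its lowest located minimum, moves by 0.2 kcal/mol on the way from the gas phase into a conductor-like polarizable continuum model of acetonitrile, at B3LYP-D3(BJ)/def2-SVP, in electronic energy: the two values count as about the same. Next, the barrier, counted from the reactant at its lowest located minimum, moves by 0.1 kcal/mol on the way from the gas phase into the SMD (solvation model based on density) continuum model of acetonitrile, at B3LYP-D3(BJ)/def2-SVP, in electronic energy: the two values count as about the same. Then, the barrier, counted from the reactant at its lowest located minimum, moves by 0.1 kcal/mol on the way from the gas phase into a conductor-like polarizable continuum model of toluene, at B3LYP-D3(BJ)/def2-SVP, in electronic energy: the two values count as about the same. Finally, the barrier, counted from the reactant at its lowest located minimum, moves by 0.2 kcal/mol on the way from the gas phase into the SMD (solvation model based on density) continuum model of toluene, at B3LYP-D3(BJ)/def2-SVP, in electronic energy: the two values count as about the same.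

The path ends with a reaction energy of 4.4 kcal/mol at ωB97M-V/def2-TZVP//B3LYP-D3(BJ)/def2-SVP in the gas phase, in electronic energy, between the minima at the two ends of the path. The calculation also has a reaction energy of 2.6 kcal/mol at B3LYP-D3(BJ)/def2-SVP in the gas phase, in electronic energy, between the minima at the two ends of the path. The step costs a reaction energy of 7.0 kcal/mol at ωB97M-V/def2-TZVP//B3LYP-D3(BJ)/def2-SVP in the gas phase, in electronic energy, between the separate, relaxed molecules of the two sides. The blind forecast of 4.0 kcal/mol for the reaction energy in electronic energy between the separate, relaxed molecules of the two sides at ωB97M-V/def2-TZVP//B3LYP-D3(BJ)/def2-SVP in the gas phase was 3.0 kcal/mol too low.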